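A: The forecaster saw the drawn structures and the bonds that change, and it knew what was asked. It saw no number from the calculation.

B: Then show me what it saw.

A: `c1c(Nc2ncn[c:5](n2)[Cl:4])ccc(c1OCC=C(C)C)Cl.c1c(F)cc[c:3]([O-:8])c1>>n1cnc(n[c:5]1[O:8][c:3]1ccc(F)cc1)Nc1ccc(Cl)c(OCC=C(C)C)c1.[Cl-:4]`

B: What can anyone read off that?

A: C5 stands in a six-membered ring with three nitrogens, between two of them, and it bears Cl4. O8 carries the negative charge of the 4-fluorophenoxide. C5-O8 forms and C5-Cl4 breaks, and Cl4 leaves as chloride.

A: The drawing shows an attack of an anionic nucleophile at a halogen-bearing aromatic carbon.

B: What did the forecaster make of C5?

A: It reasoned that the neighbouring ring nitrogens would carry the incoming negative charge. The forecaster judged C5 to be strongly electrophilic.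

B: And the two lengths?

A: The forecaster reasoned that chloride would leave easily in the gas phase. The forecaster thought the phenoxide soft and delocalized, and the fluorine should temper it further. That oxygen should need to come quite close before its bond developed. The step was expected to be exergonic, which should place the transition state somewhat early to central. C5-O8 should be clearly longer than a finished bond, and C5-Cl4 should be moderately stretched beyond its normal length.

B: And the barrier?

A: It assumed that a strong contact from the anilino hydrogen to the phenoxide oxygen would bind the partners. That contact would have to be given up to reach C5, and this should raise the barrier over a small intrinsic value. The forecaster thought the loss of entropy would be small, since the partners would be associated already.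

B: What does the calculation hold?

A: Gas-phase free energy (low modes treated after Grimme, at 298 K and 1 atm) is meant, counted from the complex of the two partners. Both geometries and energies were computed with OrbMol v2, a neural network potential.

B: How do the two sides of the step compare?

A: The step comes with a reaction energy of -32.4 kcal/mol, between the minima at either end, where the products lie together as one complex.

B: And the climb?

A: The computation shows a 3.8 kcal/mol barrier. The blind guess of 13.0 kcal/mol for the barrier proved 9.2 kcal/mol too high. A single conformer and arrangement of the partners was followed, and a lower one may exist.

B: Now the saddle point. How far have the bonds come?

A: Wiberg bond orders and charges were computed with GFN2-xTB. The structure shows a C5-O8 bond order of 0.31 at the transition state, beside a C3-O8 bond order of 1.26.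

B: Has charge moved between the partners?

A: The substrate has taken up electron density at the saddle point, and the 4-fluorophenoxide has given up electron density at the transition state.

B: What about the length of the new bond?

A: The product has C5-O8 measuring 1.36 Å at the product end, and the saddle point has C5-O8 of length 2.00 Å in the transition state. The guess of 1.80 Å for C5-O8 came out 0.20 Å too short.

B: And the carbon-chlorine bond?

A: The saddle point has a C5-Cl4 bond order of 0.93. The reactant has a C5-Cl4 length of 1.73 Å at the reactant end, and the optimised saddle point has C5-Cl4 of length 1.76 Å at the saddle point. The forecast of 2.05 Å for C5-Cl4 lay 0.29 Å too long. The potential imitates ωB97M-V/def2-TZVPD. To agree with DFT on steps of this kind, the energy of the saddle point was lowered by three tenths of a kcal/mol.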